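`c1cc(-c2nnc3n2nc(s3)-c2cc(O)c(O)c([c:4]2)OC[CH:7]=[CH2:1])ccc1S(=O)(=O)c1ccc(cc1)Br`

Two substituents flank C4 in `c1cc(-c2nnc3n2nc(s3)-c2cc(O)c(O)c([c:4]2)OC[CH:7]=[CH2:1])ccc1S(=O)(=O)c1ccc(cc1)Br>>c1(-c2[c:4]3[CH2:1][CH:7]COc3c(c(c2)O)O)nn2c(-c3ccc(cc3)S(=O)(c3ccc(cc3)Br)=O)nnc2s1`: one neighbouring ring carbon bears the allyloxy oxygen, and the other bears the fused ring system of nitrogen, sulfur and carbon, which in turn carries the sulfonyl-substituted phenyl ring. C4 itself has no hydrogen and is drawn with an open valence. Two hydroxyl groups sit on the same benzene ring, one on the carbon next to the allyloxy carbon and the other on the carbon beyond it. The allyl group hangs from the oxygen as a methylene, then C7, then the terminal C1, with a double bond joining C7 and C1.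

Which bonds change? C1-C4 forms, and C1-C7 becomes single. In the product, C7 carries the open valence and C1 is a methylene linking C7 to C4. As drawn, the step is a closure of a six-membered ring by an aryl radical on an allyl group.

How long is the double bond to begin with? The allyl group has C1-C7 at 1.32 Å at the reactant end of the path.

How close have C1 and C4 come at the transition state, and how much has the double bond stretched? The optimised structure shows C1-C4 measuring 2.36 Å at the transition state, alongside C1-C7 measuring 1.34 Å at the saddle.

What do these two bonds look like once the ring is closed? The computation finds a C1-C4 distance of 1.51 Å at the product end and C1-C7 measuring 1.48 Å at the product end of the path.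

How high does the barrier lie? For the energies, gas-phase free energy (1 atm, 298 K, Grimme's treatment of low modes) is meant, counted from the path's first minimum. The structures and energies come from OrbMol v2, which is a neural network potential. The ring closure faces a 6.1 kcal/mol barrier. The path was traced from a single initial conformer.

Where does the step end? The closure comes with a -38.6 kcal/mol reaction energy from start to end of the path. The potential aims to copy ωB97M-V in def2-TZVPD.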